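`C1C[C:5](=[O+:7][O-:9])C1.[NH3:6]`

At the transition state of this step, does H6 still belong to N6?

The step as drawn is `C1C[C:5](=[O+:7][O-:9])C1.[NH3:6]>>C1C[C:5]([O:7][OH:9])([NH2:6])C1`.

The step drawn here, read from left to right, is an addition of an N-H bond across a carbonyl oxide.

Which atoms take part? Partner A is `[O-:9][O+:7]=[C:5]1CCC1`, which bears C5, O7 and O9, and partner B is `[NH3:6]`, which bears N6 and H6. Partner A has a four-membered carbon ring. One ring carbon, C5, is double-bonded to O7, which carries a positive formal charge, and O9 on O7 carries a negative one. The other three ring atoms are methylene groups. Partner B is a nitrogen with three hydrogens, and one of these is H6.

Which bonds have to change? Two bonds form, C5-N6 and O9-H6, and one breaks, N6-H6. C5-O7 drops to a single bond. The product carries N6 and O7 on C5, and H6 has moved to O9.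

How long are these bonds at the saddle point? The optimised structure has 2.08 Å for C5-N6 and 1.81 Å for O9-H6 and 1.05 Å for N6-H6 at the transition state. For comparison, the path starts from an N6-H6 distance of 1.03 Å at the reactant end of the path. Its other end has a C5-N6 distance of 1.44 Å at the product end of the path and an O9-H6 distance of 0.98 Å.

How far has each bond come? Here bond orders are Wiberg bond orders in the IAO basis and charges are IAO charges, at B3LYP-D3(BJ)/def2-SVP. The hydrogen H6 sits on N6, with an N6-H6 bond order of 0.80 at the transition state, and the contact to O9 has an O9-H6 bond order of 0.12. N6-H6 has made 10% of its change in bond order, and O9-H6 has made 9% of its change in bond order. Along the path O9-H6 and N6-H6 change together. C5-N6 has made 32% of its change in bond order at the transition state, and C5-N6 is further along than O9-H6 at the transition state. On average the three forming and breaking bonds stand at 17% of their change in bond order at the transition state, and this is an early transition state. The path has a single stage.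

What motion carries the molecules across the saddle point? The calculation finds a single imaginary frequency of 266i cm-1. Of the stretching of the three forming and breaking bonds in the imaginary mode, C5-N6 makes up 66%, and of the stretching of the three forming and breaking bonds in the imaginary mode, O9-H6 makes up 33%.

Which partner gives electrons? Partner B has given up 0.18 e of charge at the transition state, and partner A has taken up 0.18 e of charge at the transition state. The nitrogen shows this too: the charge goes from -0.73 e on N6 at the reactant end of the path to -0.60 e on N6 at the transition state.

What does it cost to bend each partner into shape? Energies enter here, and the level is ωB97M-V/def2-TZVP//B3LYP-D3(BJ)/def2-SVP in the gas phase, the energies are given in electronic energy and a barrier is counted from the separated molecules, unless something else is named. The electronic distortion energy of partner A at B3LYP-D3(BJ)/def2-SVP in the gas phase, 10.0 kcal/mol, is larger than that of partner B, 1.6 kcal/mol. Against this cost stands an electronic interaction energy of -19.5 kcal/mol between the two distorted partners at the transition state at B3LYP-D3(BJ)/def2-SVP in the gas phase.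

How high is the barrier? The computed value is a -4.5 kcal/mol barrier in electronic energy above the separated molecules at ωB97M-V/def2-TZVP//B3LYP-D3(BJ)/def2-SVP in the gas phase. Beside it stands a 5.2 kcal/mol barrier in electronic energy above the complex of the two partners at ωB97M-V/def2-TZVP//B3LYP-D3(BJ)/def2-SVP in the gas phase.

The separated molecules first bind to a complex that lies 9.7 kcal/mol below them; the saddle point lies above that complex and below the separated molecules: hence the minus sign.

Where does the step end? Its end point is a reaction energy that comes to -47.4 kcal/mol in electronic energy between the separate, relaxed molecules of the two sides at ωB97M-V/def2-TZVP//B3LYP-D3(BJ)/def2-SVP in the gas phase.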